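Which paths carry `C=CCOc1cccc(C(F)F)c1` to its rearranged ketones, and what barrier does each path have?

In `FC(F)[c:12]1[cH:1][cH:10][cH:8][c:13]([O:11][CH2:3][CH:6]=[CH2:5])[cH:9]1` the oxygen O11 sits on the ring carbon C13 and carries the allyl chain, with the methylene end C3 on oxygen and the terminal alkene carbon C5 at the far end. The difluoromethyl group sits on C12. C13 has two ring neighbours that bear hydrogen, C8 and C9. C9 stands between C13 and C12, right beside the carbon with the difluoromethyl group, while C8 stands between C13 and C10, across the ring from C12.

Every path breaks O11-C3 and joins C5 to a ring carbon. In the same step C13-O11 rises to a double bond, C3-C6 rises to a double bond, and C6-C5 drops to a single bond. The fork lies in two choices. One choice is the ring carbon: on path 1 and path 2 C8-C5 forms, giving `[CH2:3]=[CH:6][CH2:5][C@@H:8]1[CH:10]=[CH:1][C:12](C(F)F)=[CH:9][C:13]1=[O:11]` and `[CH2:3]=[CH:6][CH2:5][C@H:8]1[CH:10]=[CH:1]C(C(F)F)=C[C:13]1=[O:11]`, and on path 3 and path 4 C9-C5 forms, giving `C=CC[C@@H]1C(=O)C=CC=C1C(F)F` and `C=CC[C@H]1C(=O)C=CC=C1C(F)F`. Within each pair the two products are drawn as mirror images, with opposite configuration at that ring carbon, but the hand drawn is arbitrary, as each path gives both enantiomers. The other choice is the shape of the transition state, a chair on path 1 and path 3 and a boat on path 2 and path 4.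

The forecaster reasoned that an allyl fragment arriving at C9 would have to approach alongside the difluoromethyl group. The forecaster expected that C8 would be the open site and that C9 would carry a penalty. The forecaster pictured the boat with its two termini eclipsed and its partial bonds twisted. The forecaster judged that the boat penalty would exceed the penalty at C9. The forecaster expected that path 1 would have the lowest barrier, then path 3, then path 2, then path 4.

Barriers are counted from the reactant at its lowest located minimum; unless something else is named they are given in electronic energy, in the gas phase, at ωB97M-V/def2-TZVP//B3LYP-D3(BJ)/def2-SVP. The blind forecast that the barriers would rise in the order path 1, path 3, path 2 and path 4 does not hold: in rising order of the barrier in electronic energy above the reactant at its lowest located minimum at ωB97M-V/def2-TZVP//B3LYP-D3(BJ)/def2-SVP in the gas phase: path 3, 38.9 kcal/mol; path 1, 40.0 kcal/mol; path 4, 43.4 kcal/mol; path 2, 44.8 kcal/mol.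

Path 3 is favoured over path 1, of the paths computed: the barrier in electronic energy above the reactant at its lowest located minimum at ωB97M-V/def2-TZVP//B3LYP-D3(BJ)/def2-SVP in the gas phase of path 3 lies 1.1 kcal/mol below that of path 1. Against the boat at the same ring carbon, the barrier in electronic energy above the reactant at its lowest located minimum at ωB97M-V/def2-TZVP//B3LYP-D3(BJ)/def2-SVP in the gas phase of path 4 lies 4.5 kcal/mol above that of path 3. Against the boat at C8, the barrier in electronic energy above the reactant at its lowest located minimum at ωB97M-V/def2-TZVP//B3LYP-D3(BJ)/def2-SVP in the gas phase of path 3 lies 5.9 kcal/mol below that of path 2. The four paths span a range of 5.9 kcal/mol between the lowest and the highest value of the barrier in electronic energy above the reactant at its lowest located minimum at ωB97M-V/def2-TZVP//B3LYP-D3(BJ)/def2-SVP in the gas phase in the series.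

Path 3 shows a 32.6 kcal/mol barrier in electronic energy above the reactant at its lowest located minimum at B3LYP-D3(BJ)/def2-SVP in the gas phase on path 3. Path 2 shows a 38.3 kcal/mol barrier in electronic energy above the reactant at its lowest located minimum at B3LYP-D3(BJ)/def2-SVP in the gas phase on path 2. Path 4 shows a 36.0 kcal/mol barrier in electronic energy above the reactant at its lowest located minimum at B3LYP-D3(BJ)/def2-SVP in the gas phase on path 4. Path 1 shows a 34.8 kcal/mol barrier in electronic energy above the reactant at its lowest located minimum at B3LYP-D3(BJ)/def2-SVP in the gas phase on path 1.

What do the four transition states look like? By bond order is meant the Wiberg bond order in the IAO basis, by charge the IAO charge, at B3LYP-D3(BJ)/def2-SVP. The transition state is central in all four paths. For the two paths to C8, on average the two forming and breaking bonds stand at 55% of their change in bond order at the transition state of path 1, and on average the two forming and breaking bonds stand at 55% of their change in bond order at the transition state of path 2. For the two paths to C9, on average the two forming and breaking bonds stand at 55% of their change in bond order at the transition state of path 3, and on average the two forming and breaking bonds stand at 55% of their change in bond order at the transition state of path 4.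

Within these averages the two bonds stand apart. At the transition state of path 1, O11-C3 is further along than C8-C5, and at the transition state of path 2, C8-C5 is less advanced than O11-C3. At the transition state of path 3, C9-C5 is less advanced than O11-C3, and at the transition state of path 4, O11-C3 is further along than C9-C5. Turning to synchronicity, in rising order of the synchronicity at the transition state: path 2, 0.65, and path 4, 0.66, about the same; path 1, 0.72, and path 3, 0.72, about the same.

The charges on the reacting atoms can be set side by side. The chair to C8 carries -0.15 e on C8 at the transition state of path 1, -0.44 e on O11 and -0.20 e on C5. The boat to C8 carries -0.16 e on C8 at the transition state of path 2, -0.45 e on O11 and -0.20 e on C5. The chair to C9 carries -0.16 e on C9 at the transition state of path 3, -0.44 e on O11 and -0.20 e on C5. The boat to C9 carries -0.17 e on C9 at the transition state of path 4, -0.45 e on O11 and -0.19 e on C5.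

On the product side, in rising order of the reaction energy in electronic energy between the separate, relaxed molecules of the two sides at ωB97M-V/def2-TZVP//B3LYP-D3(BJ)/def2-SVP in the gas phase: path 3, 8.6 kcal/mol, and path 4, 8.6 kcal/mol, about the same; path 1, 10.2 kcal/mol, and path 2, 10.2 kcal/mol, about the same.

Does the reaction energy go along with the barrier here?

Among the four paths, in three of the four pairs that differ in both, the lower barrier in electronic energy above the reactant at its lowest located minimum at ωB97M-V/def2-TZVP//B3LYP-D3(BJ)/def2-SVP in the gas phase goes with the lower reaction energy between the separate, relaxed molecules of the two sides, in the other one with the higher; in two further pairs the barrier differs though the reaction energy does not.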